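I take the drawing as it stands: `COC(=O)[N-:5][N+:8](C)=[CH2:1].CNC(=O)[CH:9]=[CH2:3]>>CNC(=O)[C@@H:9]1[N:5](C(=O)OC)[N:8](C)[CH2:1][CH2:3]1`. The forecaster thought at once of two ends of one molecule meeting two ends of the other. The step drawn here, read from left to right, is a 1,3-dipolar cycloaddition of an azomethine imine to an alkene. Partner A is `[CH2:1]=[N+:8](C)[N-:5]C(=O)OC`, which bears C1, N5 and N8, and partner B is `[CH2:3]=[CH:9]C(=O)NC`, which bears C3 and C9.

I read partner A atom by atom. C1 is a methylene carbon, doubly bonded to N8. N8 carries the formal positive charge and a methyl group. N5 carries the formal negative charge and the methoxycarbonyl group. Now partner B. C3 is the terminal methylene carbon of the alkene. C9 is the inner alkene carbon, and it bears the methylcarbamoyl group. Nothing on partner B carries a formal charge.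

The drawing fixes the bonds for me. C1-C3 forms and N5-C9 forms. C1-N8 drops to a single bond, and C3-C9 drops to a single bond. The product is `CNC(=O)[C@H:9]1[CH2:3][CH2:1][N:8](C)[N:5]1C(=O)OC`. Its ring holds five atoms, three carbons and two nitrogens. Both nitrogens end up with no formal charge. The methylcarbamoyl group stays on C9, and C9 now sits next to N5. I commit to that reading and move on.

What about the lengths at the saddle? The forecaster pictured C3 as the electron-poor end of the alkene. It mistook C1 for the nucleophilic end of the dipole, which in an azomethine imine is the terminal nitrogen, N5. It argued that the lone pair on N5 should be drawn off into the ester carbonyl. So C1-C3 should be the shorter of the two forming bonds at the transition state, and N5-C9 should be clearly longer.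

How high is the pass? The forecaster judged a dipole with an acyl group on nitrogen to be moderately reactive. It thought an amide should activate the alkene somewhat less than an ester would. From those two judgements it inferred a firm figure for the barrier.

And the look of the saddle? The forecaster expected both forming bonds to be still long there. It expected the ring formation to be incomplete at that point, and it concluded that the transition state would be early.

Now I turn to the calculation. The path runs in one stage. The saddle point carries a single imaginary frequency of 312i cm-1. Its shape is endo, with the amide carbonyl of partner B s-cis to the C3-C9 double bond. I look at what that one motion does to the forming bonds. Of the stretching of the two forming bonds in the imaginary mode, C1-C3 makes up 81%.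

I take the lengths one at a time. The optimised structure has C1-C3 at 2.23 Å at the transition state. The forecast of 2.20 Å for C1-C3 was 0.03 Å too short, which counts as a hit. The other forming bond sits at N5-C9 at 2.32 Å. The forecast of 2.45 Å for N5-C9 was 0.13 Å too long, which counts as a hit. For scale, the finished ring has C1-C3 at 1.54 Å at the product end of the path and N5-C9 at 1.48 Å.

I need my definitions before I go on. Charges are IAO charges and bond orders are Wiberg bond orders in the IAO basis, at B3LYP-D3(BJ)/def2-SVP. How far have the bonds come? The forming pair shows C1-C3 with a bond order of 0.35 at the transition state and N5-C9 with a bond order of 0.23. The two drawn double bonds show C1-N8 with a bond order of 1.41 and C3-C9 with a bond order of 1.58. C1-C3 has made 33% of its change in bond order, and N5-C9 has made 22% of its change in bond order. The two forming bonds have made 28% of their change in bond order on average. The pair has a synchronicity of 0.80 at the transition state. The blind forecast that the transition state would be early holds: this is an early transition state.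

I check the atoms next, each one at both points. The dipole's carbon end has a charge of -0.17 e on C1 at the reactant end of the path and a charge of -0.15 e on C1 at the transition state. Its nitrogen end has a charge of -0.38 e on N5 at the reactant end of the path and a charge of -0.31 e on N5 at the transition state. On the alkene I read a charge of -0.27 e on C3 at the reactant end of the path and a charge of -0.30 e on C3 at the transition state. Beside that stand a charge of -0.16 e on C9 at the reactant end of the path and a charge of -0.14 e on C9 at the transition state.

Then the frontier orbitals. Partner A offers the HOMO of partner A at -6.1 eV at B3LYP-D3(BJ)/def2-SVP and the LUMO of partner A at -1.7 eV at B3LYP-D3(BJ)/def2-SVP. Partner B offers the HOMO of partner B at -6.9 eV at B3LYP-D3(BJ)/def2-SVP and the LUMO of partner B at -1.0 eV at B3LYP-D3(BJ)/def2-SVP. The gap from the HOMO of partner A to the LUMO of partner B at B3LYP-D3(BJ)/def2-SVP, 5.1 eV, and the gap from the HOMO of partner B to the LUMO of partner A at B3LYP-D3(BJ)/def2-SVP, 5.2 eV, are about the same.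

Now the cost. Energies are given in enthalpy at ωB97M-V/def2-TZVP//B3LYP-D3(BJ)/def2-SVP in the gas phase and a barrier is counted from the separated molecules, unless something else is named. I start with the bending of the two molecules. The electronic distortion energy of partner A at B3LYP-D3(BJ)/def2-SVP in the gas phase, 14.1 kcal/mol, is larger than that of partner B, 5.8 kcal/mol. Against that stands an electronic interaction energy of -27.2 kcal/mol between the two distorted partners at the transition state at B3LYP-D3(BJ)/def2-SVP in the gas phase. The whole step ends with a reaction energy of -53.6 kcal/mol between the separate, relaxed molecules of the two sides, in enthalpy at ωB97M-V/def2-TZVP//B3LYP-D3(BJ)/def2-SVP in the gas phase.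

The height of the saddle is my last question. The step shows a barrier of 8.7 kcal/mol above the complex of the two partners, in enthalpy at ωB97M-V/def2-TZVP//B3LYP-D3(BJ)/def2-SVP in the gas phase. Beside it I set a barrier of 1.6 kcal/mol above the separated molecules, in enthalpy at ωB97M-V/def2-TZVP//B3LYP-D3(BJ)/def2-SVP in the gas phase. The blind forecast of 12.0 kcal/mol for the barrier in enthalpy above the separated molecules at ωB97M-V/def2-TZVP//B3LYP-D3(BJ)/def2-SVP in the gas phase was 10.4 kcal/mol too high.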